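Let's go through this one together. Look at the two partners as drawn, the azide `N#Cc1ccc([N:7]=[N+:5]=[N-:2])cc1` and the alkene `C[C:1](C)=[CH:3][N+](=O)[O-]`. On one carbon of the double bond, C1, you see two methyl groups; on the other, C3, a nitro group and a hydrogen. The azide's N7 carries a 4-cyanophenyl ring. Now the whole reaction: `N#Cc1ccc([N:7]=[N+:5]=[N-:2])cc1.C[C:1](C)=[CH:3][N+](=O)[O-]>>C[C:1]1(C)[N:7](c2ccc(C#N)cc2)[N:5]=[N:2][C@@H:3]1[N+](=O)[O-]`. N7-C1 forms, N2-C3 forms, and C1-C3 and N5-N7 each drop to a single bond. The product `CC1(C)[C@@H]([N+](=O)[O-])N=NN1c1ccc(C#N)cc1` holds a ring of five atoms.

What is changed? The second azide, `[N-:2]=[N+:5]=[N:7]c1ccc(F)cc1`, has a fluorine where the first has the cyano group. Where does that group sit? It sits on the aryl ring, at the carbon across from the one bonded to N7. It stands on no atom that gains a bond, and on no neighbour of one.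

What would you expect from the structures alone? The forecaster reasoned that the azide would give electron density to the alkene through its filled orbital. It reasoned that the cyano group would withdraw density from the ring. The forecaster expected that pull to lower the azide's filled orbital and to destabilize the positive charge forming on the azide. The forecaster judged that a para fluorine would have a small net effect on N7. The forecaster concluded that the 4-fluorophenyl member should have the lower barrier, and it guessed a definite size for the gap.

Now to the energies. The level is ωB97M-V/def2-TZVP//B3LYP-D3(BJ)/def2-SVP in the gas phase, the energies are given in electronic energy and a barrier is counted from the separated molecules, unless something else is named. In the calculation, the blind forecast that the 4-fluorophenyl member would have the lower barrier holds: the barrier in electronic energy above the separated molecules at ωB97M-V/def2-TZVP//B3LYP-D3(BJ)/def2-SVP in the gas phase for the 4-fluorophenyl member, 18.0 kcal/mol, is lower than that for the 4-cyanophenyl member, 19.2 kcal/mol. As to the size of the gap, the blind forecast of 1.5 kcal/mol for the gap by which the 4-fluorophenyl member would lie below the other, both barriers taken in electronic energy above the separated molecules at ωB97M-V/def2-TZVP//B3LYP-D3(BJ)/def2-SVP in the gas phase, came out 0.3 kcal/mol too large, which counts as a hit. What does the swap do to the barrier, then? Read from one member to the other, the barrier in electronic energy above the separated molecules at ωB97M-V/def2-TZVP//B3LYP-D3(BJ)/def2-SVP in the gas phase of the 4-cyanophenyl member lies 1.2 kcal/mol above that of the 4-fluorophenyl member.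

Next, go to the transition states. By bond order is meant the Wiberg bond order in the IAO basis, by charge the IAO charge, at B3LYP-D3(BJ)/def2-SVP. Which bonds do you ask about? Begin with N7-C1, the bond at the atom bearing the ring, then take N2-C3 at the terminal nitrogen. N2-C3 and N7-C1 are about equally far along at the transition state of the 4-cyanophenyl member, and N7-C1 and N2-C3 are about equally far along at the transition state of the 4-fluorophenyl member. Where on the path do you stand at that point? The transition state is early in both members. Now set the reacting atoms of the two members side by side: the two members are about the same in the mean share of their change in bond order that the two forming bonds have made, the charge on N7, the charge on N2, the charge on C1, the charge on C3 and the synchronicity, all at the transition state.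

And where does the step end? The reaction energy in electronic energy between the separate, relaxed molecules of the two sides at ωB97M-V/def2-TZVP//B3LYP-D3(BJ)/def2-SVP in the gas phase for the 4-fluorophenyl member, -26.6 kcal/mol, and that for the 4-cyanophenyl member, -26.2 kcal/mol, are about the same. Finally, put a second pair of barriers beside the first: the barrier in electronic energy above the separated molecules at B3LYP-D3(BJ)/def2-SVP in the gas phase for the 4-fluorophenyl member, 13.0 kcal/mol, is lower than that for the 4-cyanophenyl member, 14.1 kcal/mol.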